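Look at the two molecules as drawn. The diene `[CH2:5]=[CH:9][C:6](=[CH2:8])OC` is a chain of four carbons, C5, C9, C6 and C8, and a methoxy group sits on C6, next to the methylene end C8. Its partner `C[N:3]=[O:7]` has one methyl group on N3, and N3 is doubly bonded to O7. Which bonds must change? C5-N3 forms and C8-O7 forms. C5-C9 drops to a single bond, C6-C8 drops to a single bond, and so does N3-O7. C9-C6 rises to a double bond. The product `COC1=CCN(C)OC1` is a six-membered ring, and the path treated is the exo one.

What would you expect with no computer at hand? The forecaster reasoned that the methoxy group pushes electron density into the diene and toward its terminal carbons. It reasoned that the nitrogen-oxygen double bond is weak and polarized, so the climb should be an easy one. For the reaction energy, the forecaster argued that two strong single bonds would be bought with one carbon-carbon pi bond and the weak nitrogen-oxygen pi bond. It thought that the weak single bond left in the ring would temper the release, and it expected a strongly downhill step all the same.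

Now you need an energy, and with it a convention: the level is ωB97M-V/def2-TZVP//B3LYP-D3(BJ)/def2-SVP in the gas phase and the energies are given in electronic energy, unless something else is named; a barrier is counted from the separated molecules. For this saddle point the calculation finds a barrier in electronic energy above the separated molecules at ωB97M-V/def2-TZVP//B3LYP-D3(BJ)/def2-SVP in the gas phase that comes to 24.3 kcal/mol. On the height of the climb, the blind forecast of 11.0 kcal/mol for the barrier in electronic energy above the separated molecules at ωB97M-V/def2-TZVP//B3LYP-D3(BJ)/def2-SVP in the gas phase was 13.3 kcal/mol too low. The blind forecast of -35.0 kcal/mol for the reaction energy in electronic energy between the separate, relaxed molecules of the two sides at ωB97M-V/def2-TZVP//B3LYP-D3(BJ)/def2-SVP in the gas phase was 0.1 kcal/mol too low, which counts as a hit.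

What else can you call the barrier? Walk through the kinds of energy. To begin, going from electronic energy to electronic energy with zero-point energy at B3LYP-D3(BJ)/def2-SVP in the gas phase raises the barrier, counted from the separated molecules, by 1.9 kcal/mol. The enthalpy of activation is the enthalpy of the saddle point minus that of the starting molecules, thermal terms included. For that kind, going from electronic energy to enthalpy at B3LYP-D3(BJ)/def2-SVP in the gas phase moves the barrier, counted from the separated molecules, by 0.9 kcal/mol, which counts as about the same. With free energy and the low modes treated specially, you get a barrier in free energy (low modes after Grimme, 1 atm) above the separated molecules at ωB97M-V/def2-TZVP//B3LYP-D3(BJ)/def2-SVP in the gas phase that comes to 39.1 kcal/mol. Change the standard state and you read a barrier in free energy (low modes after Grimme, 1 M) above the separated molecules at ωB97M-V/def2-TZVP//B3LYP-D3(BJ)/def2-SVP in the gas phase that comes to 37.2 kcal/mol.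

How do other levels see the same geometries? Side by side, with the saddle point and the minima on both sides kept as optimised at B3LYP-D3(BJ)/def2-SVP, the barrier in electronic energy above the separated molecules in the gas phase comes to 13.4 kcal/mol at B3LYP-D3(BJ)/def2-SVP, 13.1 kcal/mol at B3LYP-D3(BJ)/6-31G(d), 20.3 kcal/mol at M06-2X/6-31G(d), 21.4 kcal/mol at ωB97X-D/6-311+G(d,p) and 24.3 kcal/mol at ωB97M-V/def2-TZVP. Solvent comes at the end: going from the gas phase to the SMD (solvation model based on density) continuum model of acetonitrile at B3LYP-D3(BJ)/def2-SVP, in electronic energy, lowers the barrier, counted from the separated molecules, by 1.1 kcal/mol.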